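`CCC[C@@:1]1(C)[CH2:4][C:8](=O)[O:9]1>>CCC[C:1](C)=[CH2:4].O=[C:8]=[O:9]` and `C[C@@:1]1(c2ccc(Br)cc2)[CH2:4][C:8](=O)[O:9]1>>C[C:1](c1ccc(Br)cc1)=[CH2:4].O=[C:8]=[O:9]`.

One class holds both reactions shown: taken from left to right as drawn, either one is a loss of carbon dioxide from a beta-lactone ([2+2] cycloreversion to an alkene).

The single change between the two structures is the group on C1: a propyl group in the propyl member, a 4-bromophenyl group in the 4-bromophenyl member. On the left-hand side of each reaction stands one molecule built on a four-membered ring. That ring runs from C1 through C4 and C8 to O9 and closes back on C1, and C8 also bears a carbonyl oxygen outside the ring. On the right-hand side stand two molecules: an alkene and carbon dioxide. The bond changes are the same in both members. The C4-C8 bond breaks, and the C1-O9 bond breaks. The C4-C1 bond rises to a double bond, which is the alkene link of the right-hand side. The O9-C8 bond rises to a double bond, and C8 then carries two double bonds to oxygen. The varied group sits directly on C1, an atom whose bonds change: on the left-hand side C1 is the ring carbon bonded to O9 and C4, on the right-hand side the alkene carbon double-bonded to C4. In the 4-bromophenyl member, the bromine stands at the para position of the six-membered ring attached to C1.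

Neither kind of energy has structures of its own: structures and harmonic frequencies are those of B3LYP-D3(BJ)/def2-SVP; lower means more negative or less positive, and a lower member is named only where the two differ by more than 1.0 kcal/mol; the level B3LYP-D3(BJ)/def2-SVP and the gas phase are common to the four reaction energies; both reaction energies are defined alike: the difference between the separate, relaxed molecules of the two sides, with the left-hand side subtracted; free energy is meant at 298.15 K, with each molecule as an ideal gas at 1 atm; where one molecule becomes two, vibration is traded for the free motion of a further molecule, and the entropy so gained puts the reaction energy in free energy below the electronic one.

For the reaction energy in electronic energy the calculation returns -6.1 kcal/mol for the propyl member and -8.7 kcal/mol for the 4-bromophenyl member: the 4-bromophenyl member is lower in reaction energy by 2.6 kcal/mol.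

The propyl member has a reaction energy of -20.1 kcal/mol in free energy, the 4-bromophenyl member one of -22.0 kcal/mol; the difference comes to 1.9 kcal/mol, and the lower value belongs to the 4-bromophenyl member.

The 4-bromophenyl member's reaction energy less the propyl member's equals the energy of an exchange on paper, in which the 4-bromophenyl member's reaction runs forwards and the propyl member's backwards.

From electronic energy to free energy, -14.0 kcal/mol is the shift of the propyl member's reaction energy and -13.3 kcal/mol that of the 4-bromophenyl member's; with its sign, the difference is -2.6 kcal/mol before and -1.9 kcal/mol after the change, 0.7 kcal/mol apart.

From 106 reactions of this class 196 pairs were formed and counted: a pair's difference changes by a median of 0.4 kcal/mol, against 13.7 kcal/mol for a reaction energy alone, both as sizes; in eight pairs out of ten the change is 0.7 kcal/mol or less; ranking is possible in electronic energy for 140 pairs: in free energy the ranking comes out the same in 133, opposite in none, too close to call in 7; this pair was itself counted for the class.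

In the case of one more pair from this class, take the difference as it stands in electronic energy and use that value in free energy: eight pairs out of ten stay within 0.7 kcal/mol; the ranking is kept in 133 of 140 ranked pairs; a difference changes by 0.4 kcal/mol in the median, a reaction energy on its own shifts by 13.7 kcal/mol: at least twice as much; whether the harmonic treatment is right in itself, these counts do not say.

In this pair the difference changes by 0.7 kcal/mol, within the rule's 0.7 kcal/mol; in electronic energy as in free energy, the lower reaction energy belongs to the 4-bromophenyl member.

How often such an estimate holds was counted on some computed cases of the class; for further cases it may hold less often.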